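The ring of `CC(C)C[C:5]1=[C:6](C(F)(F)F)[N:3](C)[C:4](=[O:7])[C:1]1=O` holds two neighbouring carbonyl carbons, C4 and C1. C4 is bonded to N3, which bears a methyl group. C1 is bonded to C5, which bears an isobutyl group, and C6, between C5 and N3, bears the trifluoromethyl group. The step as drawn is `CC(C)C[C:5]1=[C:6](C(F)(F)F)[N:3](C)[C:4](=[O:7])[C:1]1=O>>CC(C)C[C:5](/[C:6](C(F)(F)F)=[N:3]/C)=[C:1]=O.[C-:4]#[O+:7]`. The step drawn here, read from left to right, is a loss of carbon monoxide from a pyrrole-2,3-dione to an imidoylketene. N3-C4 and C4-C1 break, so C4 leaves with O7 as carbon monoxide. N3-C6 rises to a double bond, C4-O7 rises to a triple bond, C5-C6 drops to a single bond and C1-C5 gains double-bond character, leaving C1 as the central carbon of the ketene.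

The forecaster reasoned that two directly joined carbonyl groups in a ring would destabilize the reactant. The forecaster thought that the ketene and the lost amide conjugation would count against the product. The forecaster argued that the stable carbon monoxide and the opening of the ring would help the product. Weighing these, the forecaster expected the products to lie above the reactant in electronic energy. For the barrier, the forecaster reasoned that two strong sigma bonds would have to lengthen together. The forecaster expected this to disrupt the pi system as well.

Barriers are counted from the reactant at its lowest located minimum; unless something else is named they are given in electronic energy, in the gas phase, at ωB97M-V/def2-TZVP//B3LYP-D3(BJ)/def2-SVP. The climb to the saddle point of this step comes out as a 49.0 kcal/mol barrier in electronic energy above the reactant at its lowest located minimum at ωB97M-V/def2-TZVP//B3LYP-D3(BJ)/def2-SVP in the gas phase. As to the height of that climb, the blind forecast of 37.0 kcal/mol for the barrier in electronic energy above the reactant at its lowest located minimum at ωB97M-V/def2-TZVP//B3LYP-D3(BJ)/def2-SVP in the gas phase was 12.0 kcal/mol too low.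

Now the level of theory. Keeping the structures of the saddle point and of the minima on both sides as B3LYP-D3(BJ)/def2-SVP gave them, the barrier in electronic energy above the reactant at its lowest located minimum in the gas phase is 51.2 kcal/mol at B3LYP-D3(BJ)/def2-SVP, 46.0 kcal/mol at B3LYP-D3(BJ)/def2-TZVP, 58.2 kcal/mol at ωB97X-D/def2-SVP and 49.0 kcal/mol at ωB97M-V/def2-TZVP. Beside the level of the geometries, going from B3LYP-D3(BJ)/def2-SVP to B3LYP-D3(BJ)/def2-TZVP//B3LYP-D3(BJ)/def2-SVP, in electronic energy in the gas phase, lowers the barrier, counted from the reactant at its lowest located minimum, by 5.2 kcal/mol. In the other direction, going from B3LYP-D3(BJ)/def2-SVP to ωB97X-D/def2-SVP//B3LYP-D3(BJ)/def2-SVP, in electronic energy in the gas phase, raises the barrier, counted from the reactant at its lowest located minimum, by 7.0 kcal/mol.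

The step ends with a reaction energy in electronic energy between the minima at the two ends of the path at ωB97M-V/def2-TZVP//B3LYP-D3(BJ)/def2-SVP in the gas phase that comes to 32.8 kcal/mol. The level of the geometries yields a reaction energy in electronic energy between the minima at the two ends of the path at B3LYP-D3(BJ)/def2-SVP in the gas phase that comes to 41.7 kcal/mol. The separated species show a reaction energy in electronic energy between the separate, relaxed molecules of the two sides at ωB97M-V/def2-TZVP//B3LYP-D3(BJ)/def2-SVP in the gas phase that comes to 30.3 kcal/mol. The blind forecast of 6.0 kcal/mol for the reaction energy in electronic energy between the separate, relaxed molecules of the two sides at ωB97M-V/def2-TZVP//B3LYP-D3(BJ)/def2-SVP in the gas phase was 24.3 kcal/mol too low.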